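Student: How close can somebody get to the barrier and the transition-state geometry of this fragmentation from the drawn structures alone?

Let us begin with what the forecaster could see. It had the reactant `N[C@@H:4]([CH:8]=O)[C@@H:9](O)[CH:6]=O`, the two products `N/[CH:4]=[CH:9]/O` and `O=[CH:6][CH:8]=O`, the list of bonds that change, and the level and medium of the calculation. It had no energy, no length and no bond order.

The drawing itself says this. C4 bears the amino group and the aldehyde carbon C8. C9 bears the hydroxyl group and the aldehyde carbon C6. C4-C8 breaks, C9-C6 breaks, and C6-C8 forms as a new bond. C9-C4 rises to a double bond in the amino-hydroxy alkene. The four reacting atoms form a ring of four.

The forecaster reasoned that an exchange of bonds around four centres is disfavoured by orbital symmetry, so that the barrier should be very high. It reasoned that the amino and hydroxyl groups would stabilise the developing double bond and would push electron density toward the two aldehyde carbons. The forecaster concluded that this push should take something off the cost, and it guessed the barrier accordingly. For the geometry it expected the breaking and the forming carbon-carbon bonds all to be strongly stretched at the saddle point. The forecaster thought that C4-C8 would be stretched somewhat beyond C6-C8, since it pictured the alkene fragment as eager to leave. It expected the bond changes to stand roughly midway, and it guessed a central transition state.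

Now the calculation. In geometry, the saddle point has C6-C8 at 1.83 Å and C9-C6 at 2.27 Å and C4-C8 at 1.67 Å at the transition state. For reference, the path starts with C4-C8 measuring 1.52 Å at the reactant end of the path and ends with C6-C8 measuring 1.50 Å at the product end of the path. To say how far each bond has come we need a convention: bond orders are Wiberg bond orders in the IAO basis and charges are IAO charges, at B3LYP-D3(BJ)/def2-SVP. By that count, C9-C6 has made 87% of its change in bond order at the transition state, while C6-C8 has made 58% of its change in bond order. For the third bond, C4-C8 has made 27% of its change in bond order. Over the set, on average the three forming and breaking bonds stand at 57% of their change in bond order. The calculation also finds that the path runs in one stage.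

For the energy, the level is M06-2X/def2-TZVP//B3LYP-D3(BJ)/def2-SVP in the gas phase and the energies are given in electronic energy, unless something else is named; a barrier is counted from the minimum at the reactant end of the path. The calculation gives a barrier of 70.4 kcal/mol in electronic energy above the minimum at the reactant end of the path at M06-2X/def2-TZVP//B3LYP-D3(BJ)/def2-SVP in the gas phase.

Then the verdicts, item by item. On the new bond, the blind forecast of 2.05 Å for C6-C8 at the transition state came out 0.22 Å too long. On the bond between C4 and C8, the forecast of 2.15 Å for C4-C8 came out 0.48 Å too long. On the place of the saddle point along the path, the blind forecast that the transition state would be central holds: this is a central transition state. On the energy, the blind forecast of 58.0 kcal/mol for the barrier in electronic energy above the minimum at the reactant end of the path at M06-2X/def2-TZVP//B3LYP-D3(BJ)/def2-SVP in the gas phase came out 12.4 kcal/mol too low.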